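Three bonds are at stake in `CCOC[C:4]#[CH:3].C[S:8][OH:9]>>CCOC/[CH:4]=[CH:3]/[S@:8](C)=[O:9]`: C4-H9 and C3-S8 form, and O9-H9 breaks. As drawn, from left to right, this step is a syn addition of a sulfenic acid to an alkyne over five centres, giving the vinyl sulfoxide. The alkyne is ethyl propargyl ether, `[CH:3]#[C:4]COCC`: C3 is its terminal carbon and bears one hydrogen, while C4 bears a methylene group linked through the ether oxygen to an ethyl group. The acid is methanesulfenic acid, `C[S:8][OH:9]`, in which S8 carries a methyl group and O9, and O9 carries H9. In the product, `CCOC/[CH:4]=[CH:3]/[S@:8](C)=[O:9]`, C3 bears its hydrogen and S8, and C4 bears the former H9 and the methylene group. The C4-C3 triple bond of the alkyne is drawn double there. S8 is a stereocentre in the product, bearing the methyl group, C3 and O9, and its link to oxygen is drawn double.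

The barriers told here are electronic energies, all at B3LYP-D3(BJ)/def2-SVP; each barrier stands above the separated molecules; nothing was optimised in a solvent model: the gas-phase geometries are kept, and the energy in such a model is computed on them as they are. The barrier of this step is 8.4 kcal/mol in the gas phase, 10.0 kcal/mol in a conductor-like polarizable continuum model of toluene, and the shift is +1.6 kcal/mol. Among the steps counted for the class, 338 in all, the same change of medium shifts the barrier by +1.8 kcal/mol in the median, and by +1.4 kcal/mol to +2.1 kcal/mol in eight of ten; this step belongs to those counted and lies within that span. If a further step of this class is in question, the estimate of the barrier in the conductor-like model of toluene is the value in the gas phase plus 1.8 kcal/mol, in most cases within 0.4 kcal/mol, the span's greatest distance from the median; no error of a continuum model is in that margin, only the spread of the shift. With this step's own numbers the rule reads 8.4 kcal/mol plus 1.8 kcal/mol, or 10.2 kcal/mol, and the calculation in the conductor-like model of toluene has 10.0 kcal/mol; the gap, 0.2 kcal/mol, lies inside the margin; with nothing added the gap would be 1.6 kcal/mol.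

How often such an estimate holds was counted on some computed cases of the class; for further cases it may hold less often.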